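The bonds to account for stand in `C[Si](C)(C)C[C:6]1=[CH:3][C@H:7](C)[O:8]1>>C[Si](C)(C)C[C:6](/[CH:3]=[CH:7]/C)=[O:8]`. O8-C7 breaks. C6-C3 drops to a single bond. C3-C7 rises to a double bond. O8-C6 rises to a double bond. No new pair of atoms becomes bonded, and every other connection stays as drawn.

The reactant is a four-membered ring with one oxygen in it. C7 carries the methyl group and is a stereocentre as drawn. C6 carries the trimethylsilylmethyl group, which stands outside the ring. In the product C6 is a ketone carbon, and the double bond between C3 and C7 is drawn trans. The step drawn here, read from left to right, is a four-electron ring opening of a 2H-oxete.

How high is the saddle point that separates these two structures? The level is ωB97M-V/def2-TZVP//B3LYP-D3(BJ)/def2-SVP in the gas phase and the energies are given in electronic energy, unless something else is named; a barrier is counted from the reactant at its lowest located minimum. The calculation finds a 25.0 kcal/mol barrier in electronic energy above the reactant at its lowest located minimum at ωB97M-V/def2-TZVP//B3LYP-D3(BJ)/def2-SVP in the gas phase.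

From which zero can that height be counted? The lowest minimum of the reactant is one starting point. Following the path back from the saddle point leads to a minimum of its own, and with that as the zero the count comes to a 24.9 kcal/mol barrier in electronic energy above the minimum at the reactant end of the path at ωB97M-V/def2-TZVP//B3LYP-D3(BJ)/def2-SVP in the gas phase.

Does the number depend on the method, with the geometries held fixed? The barrier in electronic energy above the reactant at its lowest located minimum in the gas phase, always with the saddle point and the minima on both sides as optimised at B3LYP-D3(BJ)/def2-SVP, comes to 22.3 kcal/mol at B3LYP-D3(BJ)/def2-SVP, 22.0 kcal/mol at B3LYP-D3(BJ)/6-31G(d), 24.6 kcal/mol at PBE0-D3(BJ)/def2-TZVP, 25.5 kcal/mol at ωB97X-D/def2-TZVP and 25.0 kcal/mol at ωB97M-V/def2-TZVP. Take the level that produced the geometries as the reference for each move. Set against B3LYP-D3(BJ)/def2-SVP, B3LYP-D3(BJ)/6-31G(d)//B3LYP-D3(BJ)/def2-SVP moves the barrier, counted from the reactant at its lowest located minimum, by 0.4 kcal/mol, which counts as about the same, both in electronic energy in the gas phase. Next, set against B3LYP-D3(BJ)/def2-SVP, PBE0-D3(BJ)/def2-TZVP//B3LYP-D3(BJ)/def2-SVP raises the barrier, counted from the reactant at its lowest located minimum, by 2.2 kcal/mol, both in electronic energy in the gas phase. And last, set against B3LYP-D3(BJ)/def2-SVP, ωB97X-D/def2-TZVP//B3LYP-D3(BJ)/def2-SVP raises the barrier, counted from the reactant at its lowest located minimum, by 3.1 kcal/mol, both in electronic energy in the gas phase.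

What does a surrounding continuum do to the barrier? Two solvents enter the calculation, each through two models. For the first, going from the gas phase to a conductor-like polarizable continuum model of toluene at B3LYP-D3(BJ)/def2-SVP, in electronic energy, moves the barrier, counted from the reactant at its lowest located minimum, by 0.8 kcal/mol, which counts as about the same, and going from the gas phase to the SMD (solvation model based on density) continuum model of toluene at B3LYP-D3(BJ)/def2-SVP, in electronic energy, moves the barrier, counted from the reactant at its lowest located minimum, by 0.6 kcal/mol, which counts as about the same. For the second, going from the gas phase to a conductor-like polarizable continuum model of acetonitrile at B3LYP-D3(BJ)/def2-SVP, in electronic energy, lowers the barrier, counted from the reactant at its lowest located minimum, by 1.4 kcal/mol, and going from the gas phase to the SMD (solvation model based on density) continuum model of acetonitrile at B3LYP-D3(BJ)/def2-SVP, in electronic energy, lowers the barrier, counted from the reactant at its lowest located minimum, by 1.1 kcal/mol.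

Where does the step lead? It leads to the open chain `C/C=C/C(=O)C[Si](C)(C)C`. The geometry's own level has a reaction energy in electronic energy between the minima at the two ends of the path at B3LYP-D3(BJ)/def2-SVP in the gas phase that comes to -28.3 kcal/mol. The opening has a reaction energy in electronic energy between the minima at the two ends of the path at ωB97M-V/def2-TZVP//B3LYP-D3(BJ)/def2-SVP in the gas phase that comes to -25.0 kcal/mol.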